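`c1cc([C:7]2=[CH:2][C:10](=[O:1])[C:5](=[O:8])[O:6]2)ccc1C1OCCO1`

Which bonds change in the following step, and what barrier goes with it? A phenylene ring sits on C7 of the reactant, and the neighbouring ring atom C2 carries one hydrogen, as the reaction shows: `c1cc([C:7]2=[CH:2][C:10](=[O:1])[C:5](=[O:8])[O:6]2)ccc1C1OCCO1>>c1cc([C:7]([CH:2]=[C:10]=[O:1])=[O:6])ccc1C1OCCO1.[C-:5]#[O+:8]`. The step drawn here, read from left to right, is a loss of carbon monoxide from a furan-2,3-dione to an alpha-oxoketene.

The reactant holds a five-membered ring of O6, C7, C2, C10 and C5, with one ring oxygen and four ring carbons. C7 and C2 are joined by a double bond. C10 is a ketone carbon with its oxygen O1. C5 is the carbonyl carbon of a cyclic ester: it holds O8 by a double bond and is tied to the ring oxygen O6 by a single bond. The para position of the phenylene ring bears a dioxolane ring through its acetal carbon, which has two ring oxygens on it. Two bonds break, O6-C5 and C5-C10, and both of them end at C5. C5 and O8 leave as carbon monoxide, where C5-O8 rises to a triple bond, with a formal minus charge on C5 and a formal plus charge on O8. In the organic product, O6-C7 rises to a double bond, C2-C7 drops to a single bond, and C10-C2 rises to a double bond. C7 there is a ketone carbon bearing the phenylene ring, O6 and C2. C10 stands at the end of the chain with two double bonds, one to C2 and one to O1.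

Every barrier is taken from the reactant at its lowest located minimum; every structure stays as optimised in the gas phase; a solvent model changes the energy alone; barriers are told in electronic energy, at B3LYP-D3(BJ)/def2-SVP. For this step a barrier of 28.6 kcal/mol in the gas phase stands beside one of 30.4 kcal/mol in a conductor-like polarizable continuum model of toluene: a change of +1.8 kcal/mol. Taking the 368 counted steps of the class together, the shifts centre on a median of +1.7 kcal/mol, with eight of ten inside +0.9 kcal/mol to +2.0 kcal/mol; this step belongs to those counted and lies within that span. For a further step that belongs to this class, add 1.7 kcal/mol to the value in the gas phase, and the result estimates that step's barrier in the conductor-like model of toluene; the margin that goes with the estimate is 0.8 kcal/mol (so far does the span reach from its median); the margin takes up the spread of the shift: how near a continuum model comes to a real solvent is another matter. This step's barrier by the rule is 28.6 kcal/mol plus 1.7 kcal/mol, which is 30.3 kcal/mol; computed in the conductor-like model of toluene, the barrier is 30.4 kcal/mol; the gap, 0.1 kcal/mol, lies inside the margin; had nothing been added, 1.8 kcal/mol would lie between the two.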